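Every bond survives this step, and both ends carry the same drawing, with the same atoms joined in the same order. Here it is: `c1c(-n2c(c(c(-c3nc[n:4]([CH:3]4[CH2:7][CH2:1][CH2:6][CH2:2][CH2:5]4)c3)n2)C)-c2ccc(cc2)Cl)c(Cl)cc(c1)Cl`

The geometries and energies were obtained with a neural network potential named OrbMol v2. We read the moving part off the labels: C3-C5-C2-C6-C1-C7 is the cyclohexane ring, and the bond from C7 back to C3 completes it. N4 of the imidazole sits on C3, the imidazole carries the pyrazole on a ring carbon, and the pyrazole carries a methyl group and its chlorinated aryl rings. The step is a cyclohexane ring leaving its chair.

The forecaster saw a plain cyclohexane carrying only the imidazole, attached through N4 at C3, and judged the pyrazole and its chlorinated aryl groups too far away to steer the motion, allowing them at most a faint dispersion contact. The parent ring served as the yardstick for both the climb to the half-chair-like transition state and the gap to the twist-boat, and the forecaster noted that electronic energies without thermal corrections tended to sit a little above the parent's usual figures. The flat substituent looked fairly small, and it seemed comfortable with N4 equatorial and the imidazole plane turned so that its ring hydrogens avoided the hydrogen on C3 and the neighbouring methylene hydrogens. In the twist-boat, C3 could take an isoclinal or pseudo-equatorial site that kept most of this comfort, which promised little penalty. On the way up, the forecaster reasoned, the torsions around C3 flattened only if C3 lay in the planar part of the half-chair, and the lowest path put the eclipsing elsewhere or tolerated it. The polar carbon–nitrogen bond was thought to ease the torsional strain a little. The forecast therefore settled on a barrier just above the parent's and a twist-boat just above the parent's gap.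

We turn to the calculated path and start with its geometry. In the chair, N4 on C3 is equatorial. From the chair the ring moves to a twist-boat. In the chair the ring's puckering amplitude is 0.57 Å, at the top 0.58 Å, in the twist-boat 0.78 Å. The potential stands in for ωB97M-V with def2-TZVPD. What does this path cost the ring? The zero is the starting minimum, in gas-phase electronic energy. At the top we read a barrier of 11.6 kcal/mol. The barrier comes from a single initial conformer. The guess for the barrier, 10.8 kcal/mol, proved 0.8 kcal/mol too low. Now we put the end of the path on the board. The second minimum sits 6.1 kcal/mol above the first. From the twist-boat the ring faces a barrier of 5.5 kcal/mol for the way back. The guess for end minus start, 6.0 kcal/mol, proved 0.1 kcal/mol too low. Other ways out of this chair, and the other chair, were not computed.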